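Notes to self on `CC[C:7](=[CH2:3])[CH:8]=[O:9].C1C[CH:2]=[CH:5]1>>CC[C:7]1=[CH:8][O:9][C@@H:2]2CC[C@@H:5]2[CH2:3]1`. Start with what sits where. In `CC[C:7](=[CH2:3])[CH:8]=[O:9]` the aldehyde carbon C8 carries O9 and is bonded to C7; C7 bears an ethyl group and the terminal methylene C3. In `C1C[CH:2]=[CH:5]1` the alkene carbons C2 and C5 are part of a four-membered ring. On going to `CC[C:7]1=[CH:8][O:9][C@@H:2]2CC[C@@H:5]2[CH2:3]1`, C3-C5 forms and O9-C2 forms. C7-C8 rises to a double bond, while C3-C7, C8-O9 and C5-C2 each become single as drawn. The product is a six-membered oxygen ring sharing the C2 and C5 edge with the four-membered one. At the transition state the reacting atoms form a ring of six atoms, endo.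

What one would expect from the structures alone comes next. The forecaster reasoned that the ethyl group should matter hardly at all for the climb, perhaps as a slight hindrance. It reasoned that the ring alkene carbons should be easy to turn into saturated centres, and that this should bring the barrier below that of a plain terminal alkene. The same feature was expected to add driving force. The forecaster thought that the remaining four-membered ring and the ring fusion would take some of that back. It reasoned also that swapping a carbonyl pi bond for a carbon-oxygen single bond should pay off less than an all-carbon ring closure would.

Convention before any number: energies are given in electronic energy at ωB97M-V/def2-TZVP//B3LYP-D3(BJ)/def2-SVP in the gas phase, unless something else is named, and a barrier is counted from the separated molecules. For this saddle point the calculation gives a barrier in electronic energy above the separated molecules at ωB97M-V/def2-TZVP//B3LYP-D3(BJ)/def2-SVP in the gas phase that comes to 23.2 kcal/mol. The blind forecast of 24.0 kcal/mol for the barrier in electronic energy above the separated molecules at ωB97M-V/def2-TZVP//B3LYP-D3(BJ)/def2-SVP in the gas phase was 0.8 kcal/mol too high, which counts as a hit. On the energy of the whole step, the blind forecast of -27.0 kcal/mol for the reaction energy in electronic energy between the separate, relaxed molecules of the two sides at ωB97M-V/def2-TZVP//B3LYP-D3(BJ)/def2-SVP in the gas phase was 6.2 kcal/mol too high.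

Now the same saddle point in other kinds of energy. With vibrations in their ground state counted, going from electronic energy to electronic energy with zero-point energy at B3LYP-D3(BJ)/def2-SVP in the gas phase raises the barrier, counted from the separated molecules, by 1.5 kcal/mol. The enthalpy of activation is the gap in heat content between the transition state and the starting molecules, thermal terms included. Here going from electronic energy to enthalpy at B3LYP-D3(BJ)/def2-SVP in the gas phase moves the barrier, counted from the separated molecules, by 0.7 kcal/mol, which counts as about the same. The next kind in line is free energy, where I find a barrier in free energy (harmonic, 1 atm) above the separated molecules at ωB97M-V/def2-TZVP//B3LYP-D3(BJ)/def2-SVP in the gas phase that comes to 36.8 kcal/mol. Treating the low modes differently, going from electronic energy to free energy (low modes after Grimme, 1 atm) at B3LYP-D3(BJ)/def2-SVP in the gas phase raises the barrier, counted from the separated molecules, by 14.2 kcal/mol. Changing the standard state leaves a barrier in free energy (harmonic, 1 M) above the separated molecules at ωB97M-V/def2-TZVP//B3LYP-D3(BJ)/def2-SVP in the gas phase that comes to 34.9 kcal/mol. With both changes made, the value to quote is a barrier in free energy (low modes after Grimme, 1 M) above the separated molecules at ωB97M-V/def2-TZVP//B3LYP-D3(BJ)/def2-SVP in the gas phase that comes to 35.5 kcal/mol.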